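In `CC(C)C[C:4]1=[CH:6][CH2:9][S:3](=O)(=O)[C@H:2]1C>>CC(C)C/[C:4]([CH:6]=[CH2:9])=[CH:2]/C.O=[S:3]=O`, C9-S3 and C2-S3 break and S3 leaves with its two oxygens as sulfur dioxide; no new bond joins two atoms that were apart. The starting material is a cyclic sulfone, a five-membered ring of four carbons and one sulfur. In it S3 sits between C2 and C9, and the one carbon-carbon double bond of the ring lies between C6 and C4. C2 is a stereogenic carbon next to the sulfur, and it carries a methyl group and one hydrogen. C9, on the other side of the sulfur, is a methylene carbon with two hydrogens. C4 is the ring neighbour of C2 and carries an isobutyl group, joined through its methylene end. C6 carries one hydrogen. Among the carbons, C6-C4 drops to a single bond, C9-C6 rises to a double bond and C4-C2 rises to a double bond. The organic product is an open-chain diene: C9 is now a methylene end, and C2 bears its methyl group and hydrogen on a double bond to C4.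

We have computed 34 reactions of this reaction's class ourselves and counted them into a card (the numbers of one class's reactions, counted together); as drawn, each of them is a cheletropic loss of sulfur dioxide from a 3-sulfolene to a diene; they all start from a 2-methyl-3-sulfolene with a group at position 3, or a 2-phenyl-3-sulfolene with a group at position 3 or 4; the card takes, of each reaction, the path that forms the new stereogenic double bond in the (Z) form. Electronic energies throughout, at ωB97M-V/def2-TZVP//B3LYP-D3(BJ)/def2-SVP in the gas phase; barriers are measured from the minimum at the reactant end of the path. Eight of ten barriers of the card lie between 31.9 kcal/mol and 37.2 kcal/mol; the median is 33.0 kcal/mol. With each member left out in turn, the median of the others misses its barrier by 1.5 kcal/mol on the mean and comes within two kcal/mol for 74% of them. Left out in its turn, this reaction is given 32.9 kcal/mol. Computed for this reaction itself, the barrier is 37.3 kcal/mol. Of the card's barriers eight in ten fill a range, and this one lies at its upper edge, within 0.1 kcal/mol of that end. The estimate stands 4.4 kcal/mol too low, which is larger than the 1.5 kcal/mol that the card errs by on the mean. The two breaking bonds go by length on the card: the shorter of each reaction with the shorter ones, the longer with the longer; at the saddle point, the shorter breaking bond (C2-S3 here) measures 2.17 Å to 2.29 Å in eight of ten of the card's reactions, 2.21 Å by the card's estimate and 2.19 Å in the calculation; the longer breaking bond (C9-S3 here) measures 2.36 Å to 2.52 Å in eight of ten of the card's reactions, 2.41 Å by the card's estimate and 2.50 Å in the calculation.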